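The 4-chlorophenyl member: `Clc1ccc(/[C:1]([CH3:8])=[CH:6]/[CH:9]=[O:2])cc1>>Clc1ccc([C:1](=[CH2:8])/[CH:6]=[CH:9]\[OH:2])cc1`. The ethyl member: `CC/[C:1]([CH3:8])=[CH:6]/[CH:9]=[O:2]>>CC[C:1](=[CH2:8])/[CH:6]=[CH:9]\[OH:2]`. The pair shown is made of two reactions of a single class: each time, from left to right as drawn, a [1,5] sigmatropic shift of hydrogen from a methyl group, cis to the carbonyl group, to the oxygen of an enone or enal, giving a dienol.

The single change between the two structures is the group on C1: a 4-chlorophenyl ring in the 4-chlorophenyl member, an ethyl group in the ethyl member. On the left-hand side of each reaction stands an enal, with C9 as the aldehyde carbon carrying O2, C6 between C9 and C1, and a methyl carbon, C8, on C1, holding H8. On the right-hand side stands a dienol: C8 is now a terminal methylene carbon, and the former H8 sits on O2 as the hydrogen of a hydroxyl group. Both members change the same bonds. The H8-O2 bond is new on the right-hand side, and the H8-C8 bond is gone. C8-C1 rises to a double bond, C1-C6 drops to a single bond, C6-C9 rises to a double bond, and C9-O2 drops to a single bond. The varied group is bonded to C1 on both sides, directly on an atom whose bonds change, with C8 and C6 as its neighbours there. In the 4-chlorophenyl member the chlorine lies across the ring from the carbon joined to C1, further off from the changing bonds.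

Lower means more negative or less positive, and a lower member is named only where the two differ by more than 1.0 kcal/mol; right-hand side less left-hand side, taken between the reactant and the product, each at its lowest located minimum: that is either member's reaction energy; the same structures, those optimised at B3LYP-D3(BJ)/def2-SVP, are used at both levels; the four reaction energies are electronic energies, computed for the gas phase. At B3LYP-D3(BJ)/def2-SVP the reaction energy of the 4-chlorophenyl member is 9.2 kcal/mol and that of the ethyl member 10.7 kcal/mol: the 4-chlorophenyl member is lower in reaction energy by 1.5 kcal/mol. At ωB97M-V/def2-TZVP, 7.5 kcal/mol is computed as the reaction energy of the 4-chlorophenyl member, 9.3 kcal/mol as that of the ethyl member; the 4-chlorophenyl member's reaction energy is the lower of the two, by 1.8 kcal/mol. Run the ethyl member's reaction forwards and the 4-chlorophenyl member's backwards, on paper: the energy of that exchange is the ethyl member's reaction energy less the 4-chlorophenyl member's. As the level changes, the 4-chlorophenyl member's reaction energy shifts by -1.7 kcal/mol, the ethyl member's by -1.4 kcal/mol: the difference goes from +1.5 kcal/mol to +1.8 kcal/mol, a change of 0.3 kcal/mol. The count for this class covers 148 pairs built from 120 reactions: the median sizes are 0.8 kcal/mol for the shift of a reaction energy and 0.6 kcal/mol for the change of a difference; in eight pairs out of ten the change stays at 1.2 kcal/mol or less; ranking is possible at B3LYP-D3(BJ)/def2-SVP for 89 pairs: at ωB97M-V/def2-TZVP the ranking comes out the same in 65, opposite in 1, too close to call in 23; this pair was itself counted for the class. Given a further pair from this class, the difference at ωB97M-V/def2-TZVP can be put equal to the one at B3LYP-D3(BJ)/def2-SVP, a rule that is off by 1.2 kcal/mol or less eight times out of ten; of the 89 ranked pairs the ranking survives in 65; for a single reaction energy the median shift is 0.8 kcal/mol: above a difference's 0.6 kcal/mol, yet under twice that; the counts compare one setting with the other and give no verdict on either level. The rule, applied to this pair, misses by 0.3 kcal/mol, within the 1.2 kcal/mol allowed; the ranking is the same both times: the 4-chlorophenyl member lies lower at B3LYP-D3(BJ)/def2-SVP and at ωB97M-V/def2-TZVP.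

How often such an estimate holds was counted on some computed cases of the class; for further cases it may hold less often.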